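`O=Cc1ccc(-[c:8]2[n:4][s:7][c:6](=O)[o:5]2)cc1>>O=Cc1ccc([C:8]#[N+:4][S-:7])cc1.O=[C:6]=[O:5]`

`CC(C)(C)c1ccc(-[c:8]2[n:4][s:7][c:6](=O)[o:5]2)cc1>>CC(C)(C)c1ccc([C:8]#[N+:4][S-:7])cc1.O=[C:6]=[O:5]`

As drawn, from left to right, either reaction is a loss of carbon dioxide from a 1,3,4-oxathiazol-2-one to a nitrile sulfide.

The one change between the two structures is the group on the benzene ring: a formyl group in the formyl member, a tert-butyl group in the tert-butyl member. Everything else in the drawings is identical, labels included. Each reactant is a benzene ring with two substituents para to each other: the varied group and a five-membered heterocycle. That heterocycle runs C8, N4, S7, C6, O5 and back to C8. C8 is the heterocycle carbon bonded to the benzene ring, and it also bonds to N4 and O5. S7 sits between N4 and C6. C6 is a carbonyl carbon, and its exocyclic oxygen carries no label.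

Two bonds break in both reactions: C8-O5 and S7-C6. No bond forms between atoms that were apart in the reactant, and the five-membered ring comes apart into two fragments. C8-N4 is drawn as a triple bond in the product. C6-O5 rises to a double bond. N4 stays bonded to S7, with a formal plus on N4 and a formal minus on S7. The products are that nitrile sulfide, still carrying its formyl or tert-butyl group, and carbon dioxide, made of C6, O5 and the exocyclic oxygen. The varied group sits on neither a reacting atom nor a neighbour of one: it is further off, on the benzene carbon para to the one that bears C8.

Which barrier is the lower is said only for gaps over 1.0 kcal/mol; the zero of both barriers is the reactant at its lowest located minimum; the energies at both levels rest on the geometries optimised at B3LYP-D3(BJ)/def2-SVP; every barrier below is an electronic energy in the gas phase.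

At B3LYP-D3(BJ)/def2-SVP the calculation gives 34.4 kcal/mol for the formyl member and 33.5 kcal/mol for the tert-butyl member, a gap of 0.9 kcal/mol: too close to call.

At ωB97M-V/def2-TZVP, the formyl member has a barrier of 42.5 kcal/mol and the tert-butyl member one of 41.0 kcal/mol: the two lie 1.5 kcal/mol apart, and the tert-butyl member has the lower barrier.

With the change of level the formyl member's barrier moves by +8.1 kcal/mol and the tert-butyl member's by +7.5 kcal/mol; with its sign, as the tert-butyl member's barrier less the formyl member's, the gap reads -0.9 kcal/mol and then -1.5 kcal/mol: a move of 0.6 kcal/mol.

Over 189 counted pairs, made of 157 reactions of this class, the median size of a barrier's move is 7.5 kcal/mol, that of a gap's move 0.4 kcal/mol; 1.0 kcal/mol or less is the move of eight gaps in ten; of the 73 pairs whose gap is called at B3LYP-D3(BJ)/def2-SVP, the order at ωB97M-V/def2-TZVP is the same in 71, the reverse in none and too close to call in 2; this pair is among those counted.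

With a further pair of the class in view, what the gap is at B3LYP-D3(BJ)/def2-SVP serves as the estimate at ωB97M-V/def2-TZVP, and eight of ten stay within 1.0 kcal/mol of that; against a gap's 0.4 kcal/mol, a barrier's own median move is 7.5 kcal/mol: twice as much or more; these numbers leave aside how near either level comes to the truth.

With 0.6 kcal/mol, the move of this pair's gap lies within the allowance of 1.0 kcal/mol; and an order that cannot be called at B3LYP-D3(BJ)/def2-SVP is called at ωB97M-V/def2-TZVP: the lower barrier is the tert-butyl member's.

How often such an estimate holds was counted on some computed cases of the class; for further cases it may hold less often.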